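How high is the barrier for this step, and how much does that number depend on the level of theory?

Start with the reaction as drawn, `CC[N+:5](=[CH2:1])[O-:4].c1ccc(N=[C:9]=[S:6])cc1>>CC[N:5]1[CH2:1]/[C:9](=N/c2ccccc2)[S:6][O:4]1`, and with the bonds that have to be made: C1-C9 forms and O4-S6 forms. C1-N5 drops to a single bond, and so does C9-S6. The positive charge on N5 and the negative charge on O4 are gone from the drawn product. That product, `CC[N:5]1[CH2:1]/[C:9](=N/c2ccccc2)[S:6][O:4]1`, carries a five-membered ring of N5, C1, C9, S6 and O4. The ethyl group stays on N5, and C9 keeps its double bond to the nitrogen that bears the phenyl group. As drawn, from left to right, this step is a 1,3-dipolar cycloaddition of a nitrone to an isothiocyanate. This way round at the carbon-sulfur double bond is one of several ways in which these two partners could add: at either double bond of the isothiocyanate group, and either way round at each; calculation alone does not settle which way such partners take in an experiment.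

For this one way round, two questions stay open. How high is the saddle point on the way from the two molecules to the ring? And what number does each level of theory put on it? The saddle point and the minima on both sides were optimised at B3LYP-D3(BJ)/def2-SVP, and each other level here is a single point on those geometries.

Unless something else is named, barriers are counted from the separated molecules and given in electronic energy, in the gas phase, at B3LYP-D3(BJ)/def2-SVP. For the geometry's own level, the calculation gives a 13.7 kcal/mol barrier at B3LYP-D3(BJ)/def2-SVP in the gas phase, in electronic energy, above the separated molecules. For the step from end to end there is a reaction energy of -0.3 kcal/mol at B3LYP-D3(BJ)/def2-SVP in the gas phase, in electronic energy, between the separate, relaxed molecules of the two sides.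

Now the single points, one functional name after another. The opening entry is a 21.1 kcal/mol barrier at B3LYP/6-31G(d)//B3LYP-D3(BJ)/def2-SVP in the gas phase, in electronic energy, above the separated molecules. Beside it stands a reaction energy of 4.7 kcal/mol at B3LYP/6-31G(d)//B3LYP-D3(BJ)/def2-SVP in the gas phase, in electronic energy, between the separate, relaxed molecules of the two sides. In electronic energy in the gas phase, the change from B3LYP-D3(BJ)/def2-SVP to B3LYP/6-31G(d)//B3LYP-D3(BJ)/def2-SVP raises the barrier, counted from the separated molecules, by 7.4 kcal/mol.

What about the next name on the list? Here the saddle point comes out with a 16.0 kcal/mol barrier at PBE0-D3(BJ)/def2-TZVP//B3LYP-D3(BJ)/def2-SVP in the gas phase, in electronic energy, above the separated molecules. The two ends of the step are set apart by a reaction energy of -4.8 kcal/mol at PBE0-D3(BJ)/def2-TZVP//B3LYP-D3(BJ)/def2-SVP in the gas phase, in electronic energy, between the separate, relaxed molecules of the two sides. In electronic energy in the gas phase, the change from B3LYP-D3(BJ)/def2-SVP to PBE0-D3(BJ)/def2-TZVP//B3LYP-D3(BJ)/def2-SVP raises the barrier, counted from the separated molecules, by 2.3 kcal/mol.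

Two range-separated names remain. The calculation assigns the saddle point a 19.5 kcal/mol barrier at ωB97M-V/def2-TZVP//B3LYP-D3(BJ)/def2-SVP in the gas phase, in electronic energy, above the separated molecules. With it goes a reaction energy of -6.1 kcal/mol at ωB97M-V/def2-TZVP//B3LYP-D3(BJ)/def2-SVP in the gas phase, in electronic energy, between the separate, relaxed molecules of the two sides. In electronic energy in the gas phase, the change from B3LYP-D3(BJ)/def2-SVP to ωB97M-V/def2-TZVP//B3LYP-D3(BJ)/def2-SVP raises the barrier, counted from the separated molecules, by 5.8 kcal/mol.

The final single point yields a 19.5 kcal/mol barrier at ωB97X-D/6-311+G(d,p)//B3LYP-D3(BJ)/def2-SVP in the gas phase, in electronic energy, above the separated molecules. For the ring and its two starting molecules, it has a reaction energy of 0.8 kcal/mol at ωB97X-D/6-311+G(d,p)//B3LYP-D3(BJ)/def2-SVP in the gas phase, in electronic energy, between the separate, relaxed molecules of the two sides. In electronic energy in the gas phase, the change from B3LYP-D3(BJ)/def2-SVP to ωB97X-D/6-311+G(d,p)//B3LYP-D3(BJ)/def2-SVP raises the barrier, counted from the separated molecules, by 5.8 kcal/mol.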